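`C=CC[N+:1](=[CH2:4])[O-:8].N#C/[CH:5]=[CH:6]\C#N>>C=CC[N:1]1[CH2:4][C@@H:5](C#N)[C@@H:6](C#N)[O:8]1`

`CC[N+:1](=[CH2:4])[O-:8].N#C/[CH:5]=[CH:6]\C#N>>CC[N:1]1[CH2:4][C@H:5](C#N)[C@H:6](C#N)[O:8]1`

The two reactions drawn here belong to one class: read from left to right, each is a 1,3-dipolar cycloaddition of a nitrone to an alkene.

What stays the same in the allyl member and the ethyl member is every atom that reacts. Each starts from a nitrone in which N1 carries a positive charge, a double bond to the methylene carbon C4 and a single bond to the negatively charged O8. The partner is the same alkene in both, with a double bond between C5 and C6, one cyano group on each of those carbons, and the two cyano groups on the same side. Two bonds form: C4-C5 and O8-C6. C4-N1 drops to a single bond, and C5-C6 drops to a single bond. The one change is the group on N1. The allyl member has an allyl group there, a three-carbon chain ending in its own double bond, and the ethyl member has an ethyl group, a saturated two-carbon chain. Either group sits directly on N1, the middle atom of the dipole, which forms no new bond itself. Each product is a saturated ring of five atoms, N1, C4, C5, C6 and O8, with cyano groups on C5 and C6 and the group from the starting nitrone still on N1. The allyl double bond stands untouched in its product.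

Electronic energy and the gas phase apply to every barrier here; two barriers that lie 1.0 kcal/mol or less apart count as too close to call; the zero of both barriers is the separated molecules; both levels use one set of geometries, optimised at B3LYP-D3(BJ)/def2-SVP. Each member's transition state is the exo one; the endo paths are not compared here.

The allyl member's barrier stands at 9.7 kcal/mol and the ethyl member's at 10.9 kcal/mol at B3LYP/def2-SVP: the allyl member has the lower barrier, by 1.2 kcal/mol.

At B3LYP-D3(BJ)/def2-SVP, the allyl member has a barrier of 2.2 kcal/mol and the ethyl member one of 3.6 kcal/mol; between the two lies a gap of 1.4 kcal/mol, the allyl member being the lower.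

From B3LYP/def2-SVP to B3LYP-D3(BJ)/def2-SVP the allyl member's barrier moves by -7.5 kcal/mol and the ethyl member's by -7.3 kcal/mol; the gap between the two, counted as the ethyl member's barrier less the allyl member's, changes from +1.2 kcal/mol to +1.4 kcal/mol, by 0.2 kcal/mol.

Taking the counted pairs of the class together, 211 pairs of 286 reactions, by size, the median move is 8.6 kcal/mol for a barrier and 0.5 kcal/mol for a gap, and eight gaps of ten move by 1.0 kcal/mol or less; among the 134 pairs with a called gap at B3LYP/def2-SVP the order is the same at B3LYP-D3(BJ)/def2-SVP for 121, the other way round for none and too close to call for 13; the count takes in this pair too.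

Where a further pair of the class comes in, the estimate of the gap at B3LYP-D3(BJ)/def2-SVP is the gap at B3LYP/def2-SVP, to within 1.0 kcal/mol in eight cases of ten; a single barrier is another matter: its median move, 8.6 kcal/mol, is at least twice the gap's, 0.5 kcal/mol; the 1.0 kcal/mol comes from the spread of the gaps' moves and says nothing of the error of either level.

For this pair the gap's move is 0.2 kcal/mol: within the 1.0 kcal/mol that covers eight cases of ten; the pair's order holds: the allyl member has the lower barrier at B3LYP/def2-SVP and at B3LYP-D3(BJ)/def2-SVP.

How often such an estimate holds was counted on some computed cases of the class; for further cases it may hold less often.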